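Start with the drawing, and with what you can read off at the reacting atoms: `CO[C:7]1=[CH:2][C@@H:6]2[CH:11]=[CH:5][C@@:1]1(C)[C:4](=O)[O:9]2>>CO[c:7]1[c:1](C)[cH:5][cH:11][cH:6][cH:2]1.O=[C:4]=[O:9]`. The step drawn here, read from left to right, is a retro-Diels-Alder loss of carbon dioxide from the bicyclic adduct of a 2-pyrone and an alkyne. Which groups sit there? C1 is a bridgehead carbon: it carries a methyl group and is bonded to C4, the carbonyl carbon of the lactone bridge. Beside it stands C7, which carries the methoxy group and is double-bonded to C2. C6, the other bridgehead, carries one hydrogen and the ring oxygen O9, and the other alkene, C5-C11, links it back to C1. You can count three bridges of two atoms each between C1 and C6: C7 and C2, C5 and C11, C4 and O9. What breaks? Two bonds, C1-C4 and C6-O9, one at each end of the lactone bridge. C4 leaves with O9 as carbon dioxide, and O9-C4 rises to a double bond. And what is new in the ring you have left? It is now a benzene ring: C1-C5, C1-C7, C11-C6 and C6-C2 gain double-bond character, C1 bears the methyl group as its one substituent, and C6 bears only its hydrogen. Barriers from the reactant at its lowest located minimum, in electronic energy, in the gas phase, on geometries optimised at B3LYP-D3(BJ)/def2-SVP. This step's barrier reads 17.8 kcal/mol at M06-2X/def2-TZVP and 17.2 kcal/mol at ωB97M-V/def2-TZVP, a move by -0.6 kcal/mol. Its class, 357 steps computed alike, has a median of -0.4 kcal/mol for that change, with eight of ten from -0.7 kcal/mol to -0.1 kcal/mol: this step lies inside that span. For a next step computed alike expect the barrier at ωB97M-V/def2-TZVP within 0.3 kcal/mol of its barrier at M06-2X/def2-TZVP plus the class's median: in the class itself that held for eight of ten or more of the steps. This step's own barriers, 17.8 kcal/mol at M06-2X/def2-TZVP and 17.2 kcal/mol at ωB97M-V/def2-TZVP, differ by 0.6 kcal/mol; with the median added the sum reads 17.4 kcal/mol and misses by 0.2 kcal/mol: within the allowance. The 357 steps counted include this step.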